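Which bonds have to be made and broken when these two molecules react, `C1C[N+:2]([O-:4])=[CH:9]C1.CN(C)C(=O)[C:5]#[N:3]>>CN(C)C(=O)[C:5]1=[N:3][C@@H:9]2CCC[N:2]2[O:4]1`?

The step drawn here, read from left to right, is a 1,3-dipolar cycloaddition of a nitrone to a nitrile.

Two bonds have to be made: C9-N3 and O4-C5. Nothing on the drawing breaks outright, and the other changes are changes of bond order, so let us take the molecules one at a time.

Start with the nitrone, `[O-:4][N+:2]1=[CH:9]CCC1`. Its five-membered ring holds N2, C9 and three methylene carbons. N2 carries a formal positive charge and bears O4, which carries a formal negative charge. C9 is double-bonded to N2 and holds one hydrogen. The reacting chain of this molecule runs C9, N2, O4, and its two ends are C9 and O4.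

Now the nitrile, `CN(C)C(=O)[C:5]#[N:3]`. C5 and N3 are joined by a triple bond. C5 also bears the carbonyl carbon of a dimethylamide group, and N3 is the terminal atom.

Put the two side by side. C9 meets N3, and the new bond C9-N3 forms. O4 meets C5, and the new bond O4-C5 forms. In the same step, C9-N2 drops to a single bond and N3-C5 drops to a double bond. O4 and N2 are drawn joined by a single bond on both sides of the arrow.

At the transition state the reacting atoms form a ring of five atoms.

The product, `CN(C)C(=O)[C:5]1=[N:3][C@@H:9]2CCC[N:2]2[O:4]1`, has a new five-membered ring of O4, C5, N3, C9 and N2, fused to the old ring through N2 and C9. Its formal charges are gone. C9 now bears N3 and keeps its hydrogen, and it is drawn as a stereocentre. C5 now bears O4 and keeps the dimethylamide group.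

Counted from the separated molecules; in this class two molecules meet at the saddle point; all at B3LYP-D3(BJ)/def2-SVP in the gas phase, the geometries and harmonic frequencies too. Zero-point energy is what a molecule's vibrations keep at absolute zero; a barrier takes in its change from starting point to saddle point. 4.7 kcal/mol in electronic energy, 6.1 kcal/mol with zero-point energy: a correction of +1.4 kcal/mol. In the 49 reactions counted for this class the median correction is +1.5 kcal/mol, four in five from +1.1 kcal/mol to +1.7 kcal/mol. A margin of 0.4 kcal/mol around the electronic barrier plus 1.5 kcal/mol took in at least four in five of these reactions: keep it for a further reaction. 4.7 kcal/mol plus 1.5 kcal/mol makes 6.2 kcal/mol; computed: 6.1 kcal/mol; the gap, 0.1 kcal/mol, lies inside the margin.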